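`[CH:3]#[N+:6][CH2-:1].C/[CH:2]=[CH:9]/[N+](=O)[O-]`

Two bonds have to be made: C3-C9 forms and C1-C2 forms. The partners are `[CH:3]#[N+:6][CH2-:1]`, whose atoms C3 and C1 flank N6, and `C/[CH:2]=[CH:9]/[N+](=O)[O-]`, in which C9 carries the nitro group and C2 the methyl group. In the drawn structures C9-C2 drops to a single bond and C3-N6 drops from a triple to a double bond. The outcome is `C[C@@H:2]1[CH2:1][N:6]=[CH:3][C@H:9]1[N+](=O)[O-]`, a ring of five atoms. All of this passes through one saddle point. How high does that point lie, and above what? The answer depends on the kind of energy that is quoted and on the place from which the count begins.

A convention comes first: the level is ωB97M-V/def2-TZVP//B3LYP-D3(BJ)/def2-SVP in the gas phase and the energies are given in electronic energy, unless something else is named; a barrier is counted from the separated molecules. In this convention the calculation finds a barrier of 3.0 kcal/mol in electronic energy above the separated molecules at ωB97M-V/def2-TZVP//B3LYP-D3(BJ)/def2-SVP in the gas phase. What does the vibrational ground state add? The next kind of energy yields a barrier of 4.6 kcal/mol in electronic energy with zero-point energy above the separated molecules at ωB97M-V/def2-TZVP//B3LYP-D3(BJ)/def2-SVP in the gas phase. With thermal terms included the same saddle point shows a barrier of 3.9 kcal/mol in enthalpy above the separated molecules at ωB97M-V/def2-TZVP//B3LYP-D3(BJ)/def2-SVP in the gas phase. The step to free energy is the next one, and the computed value is a barrier of 16.4 kcal/mol in free energy (harmonic, 1 atm) above the separated molecules at ωB97M-V/def2-TZVP//B3LYP-D3(BJ)/def2-SVP in the gas phase. The size of this step can also be read at the level of the geometry, where going from electronic energy to free energy (harmonic, 1 atm) at B3LYP-D3(BJ)/def2-SVP in the gas phase raises the barrier, counted from the separated molecules, by 13.5 kcal/mol. How much depends on the handling of the soft vibrations? Treating them differently leads to a barrier of 16.8 kcal/mol in free energy (low modes after Grimme, 1 atm) above the separated molecules at ωB97M-V/def2-TZVP//B3LYP-D3(BJ)/def2-SVP in the gas phase.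

A free energy also refers to a standard state. For dissolved species the standard state is a concentration of one mole per litre, in place of the pressure of one atmosphere used for gases. With this reference the harmonic treatment has a barrier of 14.5 kcal/mol in free energy (harmonic, 1 M) above the separated molecules at ωB97M-V/def2-TZVP//B3LYP-D3(BJ)/def2-SVP in the gas phase.

The remaining question is the starting point of the count. Two molecules that meet can settle into a complex ahead of the saddle point, and this complex is a zero of its own. Counted from there, the saddle point stands at a barrier of 8.0 kcal/mol in electronic energy above the complex of the two partners at ωB97M-V/def2-TZVP//B3LYP-D3(BJ)/def2-SVP in the gas phase. The same zero taken in free energy corresponds to a barrier of 11.1 kcal/mol in free energy (harmonic, 1 atm) above the complex of the two partners at ωB97M-V/def2-TZVP//B3LYP-D3(BJ)/def2-SVP in the gas phase. How far apart do the two zeros lie at the level of the geometry? There, counted from the complex of the two partners the barrier in electronic energy at B3LYP-D3(BJ)/def2-SVP in the gas phase is 6.5 kcal/mol higher than counted from the separated molecules. One caution: in a basis of this size each partner borrows the other's basis functions once the two are close, which lowers the complex and the transition state by a few kcal/mol against the separated molecules (basis-set superposition).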